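Two molecules meet in `C[C:2](=[O:3])/[CH:6]=[CH:9]/C(F)(F)F.CO/[CH:8]=[CH:7]\C>>CO[C@@H:8]1[O:3][C:2](C)=[CH:6][C@@H:9](C(F)(F)F)[C@@H:7]1C`, and their substituents can be read straight off the drawing. In the molecule with the carbonyl group, C2 carries a methyl group and the carbonyl oxygen O3 and is joined to C6. C9, at the other end of the carbon-carbon double bond from C6, carries the trifluoromethyl group. In the other molecule, C8 carries the methoxy group and C7 carries a methyl group. Two bonds form, C9-C7 and O3-C8, and they close a ring of six atoms in the product: O3, C2, C6, C9, C7 and C8. Within that ring C6-C2 rises to a double bond. C2-O3 drops to a single bond, C9-C6 drops to a single bond and C7-C8 drops to a single bond. The step drawn here, read from left to right, is a hetero-Diels-Alder reaction of a heterodiene with an alkene.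

The saddle point of this step and the minima on both sides were optimised at B3LYP-D3(BJ)/def2-SVP, and at that saddle point the reacting atoms form a ring of six atoms in an exo arrangement. Every other level below is a single point on those geometries. How high is the barrier at the geometry's own level, what reaction energy goes with it, and by how much do these numbers differ at the other levels?

Unless something else is named, an energy here is an electronic energy at B3LYP-D3(BJ)/def2-SVP in the gas phase and a barrier is counted from the separated molecules. The calculation gives a 10.8 kcal/mol barrier above the separated molecules, in electronic energy at B3LYP-D3(BJ)/def2-SVP in the gas phase. For the whole step it finds a reaction energy that comes to -40.1 kcal/mol between the separate, relaxed molecules of the two sides, in electronic energy at B3LYP-D3(BJ)/def2-SVP in the gas phase.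

Next comes another functional on the same basis set. This single point yields a 9.7 kcal/mol barrier above the separated molecules, in electronic energy at PBE0-D3(BJ)/def2-SVP//B3LYP-D3(BJ)/def2-SVP in the gas phase. Beside it stands a reaction energy that comes to -48.7 kcal/mol between the separate, relaxed molecules of the two sides, in electronic energy at PBE0-D3(BJ)/def2-SVP//B3LYP-D3(BJ)/def2-SVP in the gas phase. From B3LYP-D3(BJ)/def2-SVP to PBE0-D3(BJ)/def2-SVP//B3LYP-D3(BJ)/def2-SVP the barrier, counted from the separated molecules, falls by 1.1 kcal/mol; both barriers are in electronic energy in the gas phase.

The next three levels share one basis set and differ in the functional. The first of these returns an 18.5 kcal/mol barrier above the separated molecules, in electronic energy at M06-2X/def2-TZVP//B3LYP-D3(BJ)/def2-SVP in the gas phase. With it comes a reaction energy that comes to -40.7 kcal/mol between the separate, relaxed molecules of the two sides, in electronic energy at M06-2X/def2-TZVP//B3LYP-D3(BJ)/def2-SVP in the gas phase. From B3LYP-D3(BJ)/def2-SVP to M06-2X/def2-TZVP//B3LYP-D3(BJ)/def2-SVP the barrier, counted from the separated molecules, rises by 7.7 kcal/mol; both barriers are in electronic energy in the gas phase.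

The second of the three has a 19.0 kcal/mol barrier above the separated molecules, in electronic energy at ωB97M-V/def2-TZVP//B3LYP-D3(BJ)/def2-SVP in the gas phase. Its counterpart for the whole step is a reaction energy that comes to -40.2 kcal/mol between the separate, relaxed molecules of the two sides, in electronic energy at ωB97M-V/def2-TZVP//B3LYP-D3(BJ)/def2-SVP in the gas phase. From B3LYP-D3(BJ)/def2-SVP to ωB97M-V/def2-TZVP//B3LYP-D3(BJ)/def2-SVP the barrier, counted from the separated molecules, rises by 8.2 kcal/mol; both barriers are in electronic energy in the gas phase.

The third yields a 20.3 kcal/mol barrier above the separated molecules, in electronic energy at ωB97X-D/def2-TZVP//B3LYP-D3(BJ)/def2-SVP in the gas phase. Alongside stands a reaction energy that comes to -37.2 kcal/mol between the separate, relaxed molecules of the two sides, in electronic energy at ωB97X-D/def2-TZVP//B3LYP-D3(BJ)/def2-SVP in the gas phase. From B3LYP-D3(BJ)/def2-SVP to ωB97X-D/def2-TZVP//B3LYP-D3(BJ)/def2-SVP the barrier, counted from the separated molecules, rises by 9.5 kcal/mol; both barriers are in electronic energy in the gas phase.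

One remaining level keeps that functional and takes a different basis set. Here the calculation arrives at an 18.1 kcal/mol barrier above the separated molecules, in electronic energy at ωB97X-D/6-311+G(d,p)//B3LYP-D3(BJ)/def2-SVP in the gas phase. With it comes a reaction energy that comes to -38.8 kcal/mol between the separate, relaxed molecules of the two sides, in electronic energy at ωB97X-D/6-311+G(d,p)//B3LYP-D3(BJ)/def2-SVP in the gas phase. From B3LYP-D3(BJ)/def2-SVP to ωB97X-D/6-311+G(d,p)//B3LYP-D3(BJ)/def2-SVP the barrier, counted from the separated molecules, rises by 7.3 kcal/mol; both barriers are in electronic energy in the gas phase.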